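`CN(C)C(=O)[C:1]1([Se@:4](C)=[O:7])CC[CH2:9]1`

I start with the ring of five reacting atoms at the saddle point: C1, Se4, O7, H9 and C9. Now the step as drawn: `CN(C)C(=O)[C:1]1([Se@:4](C)=[O:7])CC[CH2:9]1>>CN(C)C(=O)[C:1]1=[CH:9]CC1.C[Se:4][OH:7]`. As drawn, from left to right, this step is a selenoxide syn elimination.

I read the reactant atom by atom. The carbocycle has four ring atoms. C1 carries the dimethylamide group and Se4. Se4 carries a methyl group and a double bond to O7. C9 is a ring neighbour of C1, and it carries H9. Now I compare the two sides. C9-H9 breaks. O7-H9 forms. C1-Se4 breaks. That makes two bonds that break and one that forms. C1-C9 rises to a double bond. Se4-O7 drops to a single bond. The selenium leaves the ring with O7 and H9 on it.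

I fix the geometry next. The saddle point and the minima on both sides were optimised at B3LYP-D3(BJ)/def2-SVP. Every other level here is a single point on those geometries. Three questions stay open. How far does the barrier shift from level to level? How high is it at each level? What is the reaction energy at each?

Energies are given in electronic energy at B3LYP-D3(BJ)/def2-SVP in the gas phase and a barrier is counted from the reactant at its lowest located minimum, unless something else is named.

I take the shifts before the barriers. What does the dispersion term do? At B3LYP-D3(BJ)/def2-SVP, in electronic energy, the D3(BJ) dispersion term moves the barrier, counted from the reactant at its lowest located minimum, by 1.0 kcal/mol: the two values count as about the same. Now I change the basis set. From B3LYP-D3(BJ)/def2-SVP to B3LYP/6-31G(d)//B3LYP-D3(BJ)/def2-SVP the barrier, counted from the reactant at its lowest located minimum, rises by 1.4 kcal/mol (this shift includes the effect of dropping the dispersion correction); both barriers are in electronic energy in the gas phase. Two levels remain, each with another functional and another basis set. From B3LYP-D3(BJ)/def2-SVP to ωB97M-V/def2-TZVP//B3LYP-D3(BJ)/def2-SVP the barrier, counted from the reactant at its lowest located minimum, rises by 9.1 kcal/mol; both barriers are in electronic energy in the gas phase. I go on to the second of them. From B3LYP-D3(BJ)/def2-SVP to ωB97X-D/def2-TZVP//B3LYP-D3(BJ)/def2-SVP the barrier, counted from the reactant at its lowest located minimum, rises by 8.9 kcal/mol; both barriers are in electronic energy in the gas phase.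

Now the barriers themselves, level by level. I begin with a barrier of 18.2 kcal/mol above the reactant at its lowest located minimum, in electronic energy at B3LYP-D3(BJ)/def2-SVP in the gas phase. Beside it I write a barrier of 17.2 kcal/mol above the reactant at its lowest located minimum, in electronic energy at B3LYP/def2-SVP//B3LYP-D3(BJ)/def2-SVP in the gas phase. The next basis set brings a barrier of 19.6 kcal/mol above the reactant at its lowest located minimum, in electronic energy at B3LYP/6-31G(d)//B3LYP-D3(BJ)/def2-SVP in the gas phase. The calculation then has a barrier of 27.3 kcal/mol above the reactant at its lowest located minimum, in electronic energy at ωB97M-V/def2-TZVP//B3LYP-D3(BJ)/def2-SVP in the gas phase. My list of barriers closes with a barrier of 27.1 kcal/mol above the reactant at its lowest located minimum, in electronic energy at ωB97X-D/def2-TZVP//B3LYP-D3(BJ)/def2-SVP in the gas phase.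

The last question is the reaction energy, and I keep the same sequence of levels. I begin with a reaction energy that comes to 9.2 kcal/mol between the separate, relaxed molecules of the two sides, in electronic energy at B3LYP-D3(BJ)/def2-SVP in the gas phase. Beside it I write a reaction energy that comes to -1.8 kcal/mol between the separate, relaxed molecules of the two sides, in electronic energy at B3LYP/def2-SVP//B3LYP-D3(BJ)/def2-SVP in the gas phase. The next entry is a reaction energy that comes to 0.5 kcal/mol between the separate, relaxed molecules of the two sides, in electronic energy at B3LYP/6-31G(d)//B3LYP-D3(BJ)/def2-SVP in the gas phase. After that I note a reaction energy that comes to 8.0 kcal/mol between the separate, relaxed molecules of the two sides, in electronic energy at ωB97M-V/def2-TZVP//B3LYP-D3(BJ)/def2-SVP in the gas phase. I close with a reaction energy that comes to 8.3 kcal/mol between the separate, relaxed molecules of the two sides, in electronic energy at ωB97X-D/def2-TZVP//B3LYP-D3(BJ)/def2-SVP in the gas phase.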